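`COC(OC)c1ccc(-[c:7]2[n:4][s:9][c:3](=O)[o:2]2)cc1`

What becomes of C7-O2 and S9-C3, and which bonds are made? Read it off the reaction as drawn: `COC(OC)c1ccc(-[c:7]2[n:4][s:9][c:3](=O)[o:2]2)cc1>>COC(OC)c1ccc([C:7]#[N+:4][S-:9])cc1.O=[C:3]=[O:2]`. The step drawn here, read from left to right, is a loss of carbon dioxide from a 1,3,4-oxathiazol-2-one to a nitrile sulfide.

Start with the reactant, the molecule on the left. You have a benzene ring with two groups para to each other. One is an acetal carbon, bearing a hydrogen and two methoxy groups. The other is a five-membered ring, joined to the benzene ring through a carbon. Now walk round that ring with me. C7 carries the benzene ring and is bonded to N4 and O2. N4 is bonded to S9, S9 to C3, and C3 to O2, and there the circle closes. C3 also bears a carbonyl oxygen outside the ring.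

Which bonds break? You have two of them, C7-O2 and S9-C3. Does any new bond form between atoms that were apart? None does. Two other bonds change in order, C3-O2 and C7-N4.

What is new on the right? The ring is gone, and two molecules stand in its place. C7 now bears the benzene ring and a triple bond to N4, which carries a formal positive charge. S9 stands at the end of that chain with a formal negative charge. C3 now bears two double bonds, one to O2 and one to the old carbonyl oxygen, and that is the carbon dioxide. And the acetal carbon at the other end of the benzene ring? It bears the same groups on both sides of the arrow.

The geometries come from B3LYP-D3(BJ)/def2-SVP; the barriers, electronic energies in the gas phase, count from the reactant at its lowest located minimum. The barrier of this step: 33.8 kcal/mol at B3LYP/def2-SVP; 33.7 kcal/mol at B3LYP-D3(BJ)/def2-SVP; the move, -0.1 kcal/mol. In its class, 97 steps computed alike, the same change comes to -0.2 kcal/mol in the median and to between -0.4 kcal/mol and -0.1 kcal/mol in eight of ten: this step lies at the upper edge of that span. A small median move, -0.2 kcal/mol: on a next step of this class computed alike allow for 0.2 kcal/mol around the barrier at B3LYP/def2-SVP with the median added: so near the sum came to the barrier at B3LYP-D3(BJ)/def2-SVP in eight of ten or more of these steps. For this step the sum is 33.6 kcal/mol and the barrier at B3LYP-D3(BJ)/def2-SVP 33.7 kcal/mol: 0.1 kcal/mol apart, within the allowance. On the same geometries the more reliable ωB97M-V/def2-TZVP gives this step a barrier of 41.3 kcal/mol.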